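`[H]/N=[CH:4]\[C:8](=N\[H])[C:9](O)=[O:5]`

C4-O5 has to be made and C8-C4 has to be broken, and you can read both off the reaction as drawn: `[H]/N=[CH:4]\[C:8](=N\[H])[C:9](O)=[O:5]>>[H]/N=[CH:4]\[O:5][C:9](O)=[C:8]=N`. What is called its class here: steps of two public data sets, computed anew, whose bonds form, break and change in order between the same elements and in the same pattern as this one's.

Start with the reactant. What do you have in front of you? It is an open chain of three carbons, C4, C8 and C9, with C8 in the middle, and it carries no formal charge. C4 is an end of the chain: it bears one hydrogen and a double bond to a nitrogen, and that nitrogen carries a hydrogen of its own. C8 bears a second imine group of the same kind, a double bond to a nitrogen with its hydrogen, and C8 itself has no hydrogen. C9 is the carbon of a carboxylic acid: it bears a hydroxyl group and the carbonyl oxygen O5.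

What has to happen at C4? It keeps its hydrogen and its imine nitrogen and exchanges one partner: C8-C4 breaks and C4-O5 forms. And at the acid carbon? C9-O5 drops to a single bond, and C9-C8 rises to a double bond. The hydroxyl group on C9 and the nitrogen on C8 stay where they are. At the saddle point the reacting atoms C4, C8, C9 and O5 form a ring of four atoms.

What is new in the product? O5 now links C4 and C9, and C4 bears O5, its hydrogen and its imine nitrogen. C8 now has only two neighbours, C9 and its nitrogen, with a double bond to each: the product is a ketenimine, neutral as well, with the hydroxyl group and O5 on C9.

Electronic energies in the gas phase, barriers from the minimum at the reactant end of the path; both levels on geometries from B3LYP-D3(BJ)/def2-SVP. +0.4 kcal/mol: by so much this step's barrier moves from B3LYP/def2-SVP, 83.1 kcal/mol, to B3LYP-D3(BJ)/def2-SVP, 83.5 kcal/mol. The 241 steps of its class computed alike show +0.3 kcal/mol in the median for that change, eight of ten between -0.4 kcal/mol and +0.7 kcal/mol: this step lies inside that span. Between B3LYP/def2-SVP and B3LYP-D3(BJ)/def2-SVP the class's median move is small, +0.3 kcal/mol: on a next step of this class computed alike it is the allowance that counts: 0.7 kcal/mol around the barrier at B3LYP/def2-SVP with the median added, as in eight of ten or more of these steps. On this step itself 83.1 kcal/mol with the median added gives 83.4 kcal/mol, 0.1 kcal/mol from the 83.5 kcal/mol at B3LYP-D3(BJ)/def2-SVP: within that allowance; taken as it is, the barrier at B3LYP/def2-SVP misses that at B3LYP-D3(BJ)/def2-SVP by 0.4 kcal/mol; this step is itself among the 241 steps counted.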